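The forecaster could see the two drawn structures, the list of bonds that change, and the level and medium of the calculation; no energy, no length and no bond order was available to it. The reactant is `C[O:7][CH:3](C)[N:8]=[C:1]=N` and the product is `[H]/N=[C:1](/[N:8]=[CH:3]\C)[O:7]C`. In the reactant the methoxy oxygen O7 is bonded to C3, a carbon that also bears a methyl group, a hydrogen and the nitrogen N8. N8 is doubly bonded to C1, and C1 is doubly bonded to a terminal nitrogen that carries a hydrogen. In the product O7 is bonded to C1. Between the two pictures C3-O7 breaks and C1-O7 forms. In the drawn structures C3-N8 rises to a double bond and C1-N8 drops to a single bond. The four reacting atoms C3, N8, C1 and O7 make up a ring of four atoms at the transition state.

The forecaster reasoned that the lone pair of N8 could push toward C3 as the bond from C3 to the oxygen lengthens. It reasoned that positive charge could spread through N8 onto C1, the carbon that receives the oxygen. The forecaster pictured a polarised transition state, with the oxygen placed between two electrophilic carbons. It argued that the four-membered arrangement would force an awkward angle on the oxygen, so the barrier should be raised by that. The help of the heteroatoms was expected to keep the barrier below that of a shift lacking such help. On the position of the transition state, the forecaster reasoned that the product should be the more stable side, which would argue for a point before the middle. It concluded that the tight ring would require like distances from the oxygen to both carbons, so the transition state should be central. For the two lengths, the forecaster expected the breaking bond to be slightly the shorter of the two partial bonds.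

The geometry of the saddle point comes next. The calculation gives C3-O7 at 1.89 Å and C1-O7 at 1.72 Å at the transition state. On the two lengths set side by side: C1-O7 at the transition state, 1.72 Å, is shorter than C3-O7, 1.89 Å. The forecast that the breaking bond would be slightly the shorter of the two does not hold. For the electronic picture, charges are IAO charges and bond orders are Wiberg bond orders in the IAO basis, at B3LYP-D3(BJ)/def2-SVP on the data set's geometries. The two carbon-oxygen contacts show a bond order of 0.46 for C3-O7 at the transition state and a bond order of 0.55 for C1-O7. The two carbon-nitrogen bonds of the ring show a bond order of 1.31 for C3-N8 and a bond order of 1.41 for C1-N8. On how far each carbon-oxygen bond has changed: C3-O7 stands at 53% of its change in bond order, and C1-O7 stands at 53% of its change in bond order. The charges at the three atoms of the oxygen bridge come out as a charge of 0.24 e on C3, a charge of 0.40 e on C1 and a charge of -0.40 e on O7.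

The remaining question is how high the saddle point lies. In what comes now, energies are given in electronic energy at B3LYP-D3/TZVP in the gas phase, unless something else is named, and a barrier is counted from the reactant as the data set optimised it on its own. The RGD1 data set gives the energies, at B3LYP-D3/TZVP; ours, on the set's geometries, are the bond orders and charges, at B3LYP-D3(BJ)/def2-SVP; the set assigned the saddle point to this reaction with a trained classifier, and it reports no path followed from it at a DFT level. The data set lists this step in the opposite direction: the side told here as the reactant is the one that it lists as the product, and the barrier told here is counted from the data set's own energies of the saddle point and of that side. For the shift of the methoxy group the calculation gives a barrier of 47.3 kcal/mol in electronic energy at B3LYP-D3/TZVP in the gas phase (above the reactant as the data set optimised it on its own). Between the two sides the calculation gives a -5.5 kcal/mol reaction energy in electronic energy at B3LYP-D3/TZVP in the gas phase (between the molecules of the two sides, each as the data set optimised it on its own). For the way back the calculation gives a reverse barrier in electronic energy at B3LYP-D3/TZVP in the gas phase (above the product as the data set optimised it on its own) that comes to 52.8 kcal/mol.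

The verdicts can now be taken item by item. On the barrier: the blind forecast of 34.0 kcal/mol for the barrier in electronic energy at B3LYP-D3/TZVP in the gas phase (above the reactant as the data set optimised it on its own) lies 13.3 kcal/mol under the calculated value. On the position of the transition state: the blind forecast that the transition state would be central holds: the transition state is central. On the breaking bond: the blind forecast of 1.90 Å for C3-O7 at the transition state is 0.01 Å longer than the calculated value and counts as a hit. On the forming bond: the forecast of 1.95 Å for C1-O7 is 0.23 Å longer than the calculated value.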